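`C[S:1](C)=O.N#Cc1cccc([C:7](=[O:9])[O:5][OH:6])c1`

Notes to self, four bonds to track. S1-O6 has to form, H6-O9 has to form, O6-H6 has to break and O6-O5 has to break. The reaction as drawn: `C[S:1](C)=O.N#Cc1cccc([C:7](=[O:9])[O:5][OH:6])c1>>C[S:1](C)(=O)=[O:6].N#Cc1cccc([C:7]([OH:9])=[O:5])c1`. As drawn, from left to right, this step is an oxidation of a sulfoxide to a sulfone by a peracid.

Reading the left side. In `C[S:1](C)=O`, S1 carries two methyl groups and one oxygen. In `N#Cc1cccc([C:7](=[O:9])[O:5][OH:6])c1`, a six-membered carbon ring holds a cyano group and C7, with one ring carbon between the two. C7 has a double bond to O9 and a single bond to O5. O5 is joined to O6, and O6 carries H6.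

Reading the right side. O6 is now bonded to S1, beside the oxygen that S1 had already, and the former H6 is bonded to O9. O6 has left O5 and gone over to the sulfur, while H6 has gone from O6 to O9 and stays on the acid side. A note on terms: the bond orders are of Wiberg's kind, in the IAO basis. As drawn, C7-O9 drops to a single bond and O5-C7 rises to a double bond.

Two things are open: where the transition state lies on the path, and whether these bonds change together or one after the other. Convention for these notes: unless something else is named, an energy here is an electronic energy at B3LYP-D3(BJ)/def2-SVP in the gas phase, and a barrier is counted from the complex of the two partners.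

The atoms to watch are S1 and O6, and in the calculation at 2% of the stretch of the path in which the bonds change the electronic energy at B3LYP-D3(BJ)/def2-SVP in the gas phase is 5.7 kcal/mol above the complex of the two partners, with S1-O6 at 2.45 Å (bond order 0.08), H6-O9 at 1.77 Å (0.09), O6-H6 at 0.99 Å (0.75), O6-O5 at 1.47 Å (0.89).

Where does the transition state lie? The transition state lies at 37% of the stretch of the path in which the bonds change. For this step the calculation gives a 10.9 kcal/mol barrier in electronic energy above the complex of the two partners at B3LYP-D3(BJ)/def2-SVP in the gas phase. Right beside that barrier stands a 19.0 kcal/mol barrier in electronic energy above the complex of the two partners at ωB97M-V/def2-TZVP//B3LYP-D3(BJ)/def2-SVP in the gas phase.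

How much of their change have the four bonds made at that saddle point? The four forming and breaking bonds have made 22% of their change in bond order at the transition state, on average: by that measure (under 40% early, over 60% late) it is early; where it lies on the way, in per cent of the stretch, is another measure. Which has come further there, O6-O5 or S1-O6? O6-O5 is further along than S1-O6 at the transition state.

Do the bonds change together or one after the other? Along the path S1-O6 lags behind O6-O5, and along the path O6-H6 lags behind S1-O6. Along the path H6-O9 and O6-H6 change together.

Where does each bond reach the midpoint of its change? O6-O5 is half changed at 41% of the stretch of the path in which the bonds change, and S1-O6 is half changed at 60% of that stretch. H6-O9 is half changed at 88% of that stretch, and O6-H6 is half changed at 89% of that stretch. Along the path the bonds change in one stage.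

The bond to look at now is H6-O9, and the computed path says that at 99% of the stretch of the path in which the bonds change the electronic energy at B3LYP-D3(BJ)/def2-SVP in the gas phase is 30.3 kcal/mol below the complex of the two partners, with S1-O6 at 1.63 Å (bond order 0.99), H6-O9 at 1.09 Å (0.64), O6-H6 at 1.54 Å (0.20), O6-O5 at 2.30 Å (0.03).

Still, the point at 99% of that stretch is not the path's end: its energy stands 38.7 kcal/mol above the minimum at the product end of the path. Over the whole path, the calculation finds a -69.0 kcal/mol reaction energy in electronic energy between the minima at the two ends of the path at B3LYP-D3(BJ)/def2-SVP in the gas phase. The def2-SVP basis is too small for the bonds of oxidised sulfur. This step's reaction energy is better taken from ωB97M-V/def2-TZVP, which on the same geometries gives -82.9 kcal/mol.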